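`N#C[C:1]([CH:5]=[CH2:8])=[CH2:3].C[C:7]([N+](=O)[O-])=[CH2:2]`

Groups as drawn: the cyano group sits on C1, an inner carbon of the diene, with the methylene end C3 bonded to it and C5 beside it, and C5 carries the other methylene end, C8. On the alkene, C7 carries both a nitro group and a methyl group, while its partner C2 is a plain methylene end.

The reaction as drawn: `N#C[C:1]([CH:5]=[CH2:8])=[CH2:3].C[C:7]([N+](=O)[O-])=[CH2:2]>>C[C@@:7]1([N+](=O)[O-])[CH2:8][CH:5]=[C:1](C#N)[CH2:3][CH2:2]1`

So the left molecule is a conjugated diene of four carbons with a cyano group on it, and the right one is a nitroalkene with a single carbon-carbon double bond. Two bonds form: C8-C7 joins the diene's unsubstituted end to the alkene carbon with the nitro and methyl groups, and C3-C2 joins the diene's other end to the alkene's methylene end. C1-C3, C8-C5 and C7-C2 each drop to a single bond, and C5-C1 rises to a double bond. The path in question is the endo one. The product has one new ring of six carbons, in which C7 is a quaternary stereocentre and C8, C3 and C2 are ring methylene carbons.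

A card (a summary in numbers, counted over reactions of one class) of this reaction's class rests on 42 reactions that we have computed ourselves; each is, as drawn, a Diels-Alder reaction; without exception they pair a 2-substituted open-chain diene with a 1,1-disubstituted alkene; where a reaction has more than one path, the card counts the one that puts the dienophile's carbonyl, cyano or nitro group endo (under the diene, towards its two inner carbons) and places the carbon that bears it 1,4 to the diene's substituted carbon on the new ring. Energies are electronic energies at ωB97M-V/def2-TZVP//B3LYP-D3(BJ)/def2-SVP in the gas phase; a barrier counts from the separated molecules. Half of the card's barriers lie under 16.1 kcal/mol, half over it; the middle eight tenths reach from 12.9 kcal/mol to 18.7 kcal/mol. For a member left out, the estimate by the others' median lies 1.8 kcal/mol from its calculated barrier on the mean; it comes within two kcal/mol for 60% of the members. For this reaction, left out of the count, the card says 16.1 kcal/mol. This reaction's own calculation finds a barrier of 17.8 kcal/mol. This barrier lies inside the span in which eight of ten of the card's barriers lie. 1.7 kcal/mol too low: so the estimate came out, a miss about as large as the card's mean error of 1.8 kcal/mol. At the saddle point, the card has C8-C7 between 2.52 Å and 2.87 Å in eight of ten reactions and estimates 2.70 Å; calculated: 2.55 Å; the card has C3-C2 between 1.97 Å and 2.08 Å in eight of ten reactions and estimates 2.02 Å; calculated: 2.08 Å. Which of the two forming bonds is the longer, the estimate has right: C8-C7.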